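What do the drawn structures say before any energy is asked for? In `O=Cc1c[c:6]([O:1][CH2:2][CH:8]=[CH2:4])[cH:5][cH:7][cH:10]1` a benzene ring carries an allyl ether on C6 and an aldehyde group two ring positions away. O1 links C6 to the methylene C2, C2 is joined to C8, and C8 holds a double bond to the terminal C4. Next to C6 in the ring stands C5, which bears a hydrogen, and beyond it come C7 and C10.

The product `O=CC1=C[C:6](=[O:1])[C@@H:5]([CH2:4][CH:8]=[CH2:2])[CH:7]=[CH:10]1` shows what has to happen. C5-C4 forms and O1-C2 breaks. C6-O1 rises to a double bond, a ketone in place of the ether. C2-C8 rises to a double bond and C8-C4 drops to a single bond, so the allyl group arrives at C5 turned end for end. C5 is now a saturated carbon with four different neighbours, and the six-membered carbocycle is drawn as a cyclohexadienone that keeps the aldehyde group.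

What shape does the passage take? At the saddle point O1, C2, C8, C4, C5 and C6 form a ring of six atoms, a boat in the optimised structure, while C7 and C10 stand outside it.

How high is that point, and counted from where? A convention is needed before any figure means something: what follows is electronic energy at B3LYP-D3(BJ)/def2-SVP in the gas phase wherever nothing else is named, with each barrier counted from the reactant at its lowest located minimum.

With that fixed, the geometry's own level yields a barrier in electronic energy above the reactant at its lowest located minimum at B3LYP-D3(BJ)/def2-SVP in the gas phase that comes to 38.9 kcal/mol. What does the dienone cost against the ether? The answer is a reaction energy of 12.8 kcal/mol in electronic energy between the separate, relaxed molecules of the two sides at B3LYP-D3(BJ)/def2-SVP in the gas phase.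

How much of this figure belongs to the level? All geometries stay as optimised, and the energies are taken anew on them. Keeping to the same family of names and changing the basis set, the single points give a barrier in electronic energy above the reactant at its lowest located minimum at B3LYP-D3(BJ)/def2-TZVP//B3LYP-D3(BJ)/def2-SVP in the gas phase that comes to 36.8 kcal/mol. As for the shift, in electronic energy in the gas phase, the change from B3LYP-D3(BJ)/def2-SVP to B3LYP-D3(BJ)/def2-TZVP//B3LYP-D3(BJ)/def2-SVP lowers the barrier, counted from the reactant at its lowest located minimum, by 2.1 kcal/mol. The two sides are then separated by a reaction energy of 12.1 kcal/mol in electronic energy between the separate, relaxed molecules of the two sides at B3LYP-D3(BJ)/def2-TZVP//B3LYP-D3(BJ)/def2-SVP in the gas phase.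

What does the remaining level say of the same saddle point? Here the result is a barrier in electronic energy above the reactant at its lowest located minimum at ωB97M-V/def2-TZVP//B3LYP-D3(BJ)/def2-SVP in the gas phase that comes to 45.7 kcal/mol, beside a reaction energy of 10.9 kcal/mol in electronic energy between the separate, relaxed molecules of the two sides at ωB97M-V/def2-TZVP//B3LYP-D3(BJ)/def2-SVP in the gas phase. Against the geometry's own level, in electronic energy in the gas phase, the change from B3LYP-D3(BJ)/def2-SVP to ωB97M-V/def2-TZVP//B3LYP-D3(BJ)/def2-SVP raises the barrier, counted from the reactant at its lowest located minimum, by 6.8 kcal/mol.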